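At the transition state of this addition, who has the acid proton: the carboxyl oxygen or the imine nitrogen?

Here is the step as drawn: `[N:8](=[CH:9]\[C@@H]1C(C=O)=CC[C@H]2C(CCC[C@]12C)(C)C)/c1ccc(F)cc1.C1C[C@H]([N:7](/[CH:4]=[CH:5]/C)C1)[C:1]([OH:3])=[O:11]>>c1(ccc(cc1)F)[NH:8][C@@H:9]([C@@H:5](/[CH:4]=[N+:7]1/[C@H]([C:1]([O-:3])=[O:11])CCC1)C)[C@@H]1C(C=O)=CC[C@@H]2[C@@]1(CCCC2(C)C)C`

The step is an addition of a proline enamine to an imine.

Start with the substrate. Its imine is C9=N8, with a fluorophenyl ring on N8. C9 is attached to a carbon of the fused pair of six-membered rings, and the next ring carbon carries the aldehyde group on a ring double bond. In the propanal proline enamine, the double bond is C4=C5. C5 bears a methyl group, and C4 sits on N7, the nitrogen of a five-membered ring. The ring carbon beside N7 carries the carboxylic acid, with H3 on O3 and a double bond from C1 to O11.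

Comparing the two sides of the drawing, two bonds form, C9-C5 and N8-H3, and one breaks, H3-O3. C4-C5 becomes a single bond, N7-C4 becomes double, and C9-N8 turns into a single bond. The product is drawn as an iminium carboxylate. A single step therefore does several jobs at once. How long is the new carbon-carbon bond at the saddle point, and which atom is nearer the proton?

The saddle point shows lengths of 2.19 Å for C9-C5 and 1.05 Å for N8-H3 and 1.64 Å for H3-O3 in the transition structure. For comparison, the acid in the reactant has H3-O3 at 0.98 Å at the reactant end. The product has N8-H3 at 1.02 Å at the product end of the path and C9-C5 at 1.57 Å at the path's product end.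

Lengths are only part of the answer for a chemist reading these bonds. Here, the Wiberg bond orders were taken from GFN2-xTB. Around the proton, the transition state has a bond order of 0.80 for N8-H3 at the transition state and a bond order of 0.09 for H3-O3. The new carbon-carbon link carries a bond order of 0.35 for C9-C5.

What about the enamine and imine bonds? The same structure has a bond order of 1.40 for C4-C5 and a bond order of 1.39 for N7-C4, along with a bond order of 1.35 for C9-N8. The carboxyl group has lost its proton on O3, so how do its two carbon-oxygen bonds compare? The saddle point has a bond order of 1.43 for O3-C1 and a bond order of 1.59 for C1-O11.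

Now for the energy, and here barriers count from the separate molecules, as gas-phase electronic energy, except where stated.

OrbMol v2 (a neural network potential) supplied energies and structures.

How high is the climb? The calculation puts this step at a 6.5 kcal/mol barrier. The path started from a single starting conformer.

And what of the product side? The step comes out with a reaction energy of -10.8 kcal/mol between the isolated, relaxed molecules of the two sides. The potential was fitted to ωB97M-V with def2-TZVPD. To match DFT on like steps, the energy of the saddle point was lowered by three tenths of a kcal/mol.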